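`N#C[C:1]1=[C:6](c2ccc(Br)cc2)[C@@H:3]2O[C@H:7]1[CH:9]=[CH:4]2`

Which groups sit on or next to the reacting atoms? A cyano group stands on C1 and a para-bromophenyl group on C6, and these two carbons share a double bond. C6 is joined to C3, and C1 to C7. C3 and C7 each carry one hydrogen and share one oxygen atom, while C4 and C9 each carry one hydrogen. The step as drawn is `N#C[C:1]1=[C:6](c2ccc(Br)cc2)[C@@H:3]2O[C@H:7]1[CH:9]=[CH:4]2>>N#C[C:1]#[C:6]c1ccc(Br)cc1.o1[cH:3][cH:4][cH:9][cH:7]1`. As drawn, from left to right, this step is a retro-Diels-Alder loss of an alkyne from a 7-oxanorbornadiene to a furan.

How is the reactant built? It is one molecule, `N#C[C:1]1=[C:6](c2ccc(Br)cc2)[C@H:3]2[CH:4]=[CH:9][C@@H:7]1O2`. A ring of six carbon atoms holds two double bonds, and one oxygen atom spans that ring. Going round, the carbons run C1, C6, C3, C4, C9, C7 and back to C1. The double bonds are C1-C6 and C4-C9, and the oxygen links C3 to C7. C3 and C7 are the two stereocentres.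

Which bonds break? There are two. C3-C6 breaks, and it ends at the carbon with the aryl ring. C7-C1 breaks, and it ends at the carbon with the cyano group. No bond forms, and the two carbon-oxygen bonds stay in place.

What is new in the products? One molecule becomes two. In the alkyne `N#C[C:1]#[C:6]c1ccc(Br)cc1`, C1-C6 rises to a triple bond, with the cyano group on C1 and the aryl ring on C6. The second product is the furan `[cH:9]1[cH:4][cH:3]o[cH:7]1`, a five-membered ring with one oxygen atom. In its usual drawing, C3-C4 and C9-C7 each rise to a double bond and C4-C9 drops to a single bond. C3 and C7 now each bear one hydrogen beside the oxygen, and the stereocentres are gone.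

Counted from the reactant at its lowest located minimum; in this class one molecule passes through the saddle point; all at B3LYP-D3(BJ)/def2-SVP in the gas phase, the geometries and harmonic frequencies too. Zero-point energy is what a molecule's vibrations keep at absolute zero; a barrier takes in its change from starting point to saddle point. This reaction's barrier: 33.0 kcal/mol in electronic energy, 30.7 kcal/mol with zero-point energy; the correction is -2.3 kcal/mol. Four in five of 196 counted reactions of the class show a correction from -3.4 kcal/mol to -2.3 kcal/mol, median -2.9 kcal/mol. What to try on a further reaction of the class: take off 2.9 kcal/mol, allow a margin of 0.6 kcal/mol; at least four cases in five stayed inside that. What the median correction gives here, 30.1 kcal/mol, misses the computed 30.7 kcal/mol by 0.6 kcal/mol: inside the margin.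

How often such an estimate holds was counted on some computed cases of the class; for further cases it may hold less often.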